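`C[C:2]1=[CH:10][C@H:4]2[O:3][C:7](=O)[C@:1]1(C(F)(F)F)[CH:5]=[CH:6]2>>O=[C:7]=[O:3].C[c:2]1[c:1](C(F)(F)F)[cH:5][cH:6][cH:4][cH:10]1`

`O=[C:7]1[O:3][C@@H:4]2[CH:6]=[CH:5][C@@:1]1(C(F)(F)F)[C:2](C(F)(F)F)=[CH:10]2>>O=[C:7]=[O:3].FC(F)(F)[c:1]1[cH:5][cH:6][cH:4][cH:10][c:2]1C(F)(F)F`

As drawn, from left to right, either reaction is a retro-Diels-Alder loss of carbon dioxide from the bicyclic adduct of a 2-pyrone and an alkyne.

One swap between the two structures: the group on C2 is a methyl group in the methyl member and a trifluoromethyl group in the trifluoromethyl member. Everything else is drawn alike, labels included, except that the reactants' skeletons are drawn as mirror images, which has no bearing on the barriers. Each reactant is a bridged bicyclic lactone: two bridgehead carbons joined by three bridges of two atoms each. The bridgeheads are C1 and C4. Bridge one is the ester unit, with the carbonyl carbon C7 on C1 and the ring oxygen O3 on C4. Bridge two is the double bond between C5 and C6, with C5 on C1 and C6 on C4. Bridge three is the double bond between C2 and C10, with C2 on C1 and C10 on C4. C1 carries a trifluoromethyl group in both members, and C4 carries a hydrogen.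

As drawn, no bond forms in either member. Two bonds break, C1-C7 and C4-O3, and O3-C7 rises to a double bond. The varied group stands on C2, which is bonded to C1: it sits next to an atom that loses a bond, and C2 itself is in neither breaking bond. Both members give carbon dioxide, built from C7, O3 and the carbonyl oxygen. The other product is a benzene ring made of C1, C2, C10, C4, C6 and C5. In the methyl member, that ring has the methyl group on C2 and the trifluoromethyl group on C1. In the trifluoromethyl member, it has a trifluoromethyl group on each of those two neighbouring carbons.

Every barrier below is an electronic energy at B3LYP-D3(BJ)/def2-SVP; both media use one set of geometries, optimised in the gas phase; gaps of 1.0 kcal/mol or less are left uncalled; for either member a barrier is the height above the reactant at its lowest located minimum.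

For the methyl member the barrier in the gas phase is 14.2 kcal/mol, for the trifluoromethyl member it is 15.0 kcal/mol: 0.8 kcal/mol apart, and so too close to call.

The methyl member comes to a barrier of 13.6 kcal/mol in a conductor-like polarizable continuum model of toluene, the trifluoromethyl member to one of 14.7 kcal/mol; the methyl member's is the lower by 1.1 kcal/mol.

From the gas phase to the conductor-like model of toluene the methyl member's barrier moves by -0.6 kcal/mol and the trifluoromethyl member's by -0.3 kcal/mol; the gap between the two, counted as the trifluoromethyl member's barrier less the methyl member's, changes from +0.8 kcal/mol to +1.1 kcal/mol, by 0.3 kcal/mol.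

Taking the counted pairs of the class together, 329 pairs of 247 reactions, barriers move by 0.5 kcal/mol in the median, gaps by 0.2 kcal/mol, each taken without its sign; in eight of ten pairs the gap moves by 0.4 kcal/mol at most; taken over the 129 pairs whose gap is called in the gas phase: the same order in the conductor-like model of toluene in 115, the other order in none, too close to call in 14; this pair is one of those counted.

Turning to a further pair of the class, carry the gap over from the gas phase to the conductor-like model of toluene unchanged and allow 0.4 kcal/mol, which covers eight cases of ten; a single barrier is another matter: its median move, 0.5 kcal/mol, is at least twice the gap's, 0.2 kcal/mol; what is counted is what the change of medium does to a pair's gap, not the error of the continuum model.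

Here the gap moves by 0.3 kcal/mol, which is within the allowance of 0.4 kcal/mol; and an order that cannot be called in the gas phase is called in the conductor-like model of toluene: the lower barrier is the methyl member's.

How often such an estimate holds was counted on some computed cases of the class; for further cases it may hold less often.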